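`CS(=O)(=O)[N:1]=[N+:9]=[N-:5].C[C:6]#[C:3]c1ccco1`

How high is the barrier of this step, and how does the number depend on the kind of energy and on the starting point of the count? In the azide, N1 carries the methanesulfonyl group, N9 stands in the middle and N5 is the free end of the chain. The alkyne is internal: C6 bears a methyl group and C3 bears the furan ring. The reaction as drawn is `CS(=O)(=O)[N:1]=[N+:9]=[N-:5].C[C:6]#[C:3]c1ccco1>>CS(=O)(=O)[n:1]1[n:9][n:5][c:3](-c2ccco2)[c:6]1C`. Two bonds form, N1-C6 and N5-C3. As drawn, from left to right, this step is a 1,3-dipolar cycloaddition of an azide to an alkyne.

The forecaster reasoned that the methanesulfonyl group on N1 would make the azide a good electrophilic partner. The forecaster reasoned that the furan ring on C3 would raise the filled orbital of the alkyne. The forecaster mistakenly expected the methyl group on C6, which in fact also raises that orbital, to work against this, and it expected these effects to lower the barrier only somewhat. The forecaster reasoned that converting a triple bond and an azide into a triazole with two new bonds would be the main term in the reaction energy. It expected the lost conjugation between alkyne and furan to trim that release only slightly.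

For the numbers that follow, unless the sentence names something else, read every energy as electronic energy at ωB97M-V/def2-TZVP on geometries from B3LYP-D3(BJ)/def2-SVP in the gas phase and every barrier as measured from the separated molecules. The calculation arrives at a barrier of 19.1 kcal/mol above the separated molecules, in electronic energy at ωB97M-V/def2-TZVP//B3LYP-D3(BJ)/def2-SVP in the gas phase. The blind forecast of 24.0 kcal/mol for the barrier in electronic energy above the separated molecules at ωB97M-V/def2-TZVP//B3LYP-D3(BJ)/def2-SVP in the gas phase proved 4.9 kcal/mol too high.

Now the kinds of energy. With zero-point energy, the step has a barrier of 19.9 kcal/mol above the separated molecules, in electronic energy with zero-point energy at ωB97M-V/def2-TZVP//B3LYP-D3(BJ)/def2-SVP in the gas phase. The enthalpy entry is a barrier of 19.5 kcal/mol above the separated molecules, in enthalpy at ωB97M-V/def2-TZVP//B3LYP-D3(BJ)/def2-SVP in the gas phase. The harmonic treatment then brings a barrier of 33.6 kcal/mol above the separated molecules, in free energy (harmonic, 1 atm) at ωB97M-V/def2-TZVP//B3LYP-D3(BJ)/def2-SVP in the gas phase. The low modes after Grimme bring a barrier of 34.0 kcal/mol above the separated molecules, in free energy (low modes after Grimme, 1 atm) at ωB97M-V/def2-TZVP//B3LYP-D3(BJ)/def2-SVP in the gas phase.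

The standard state of a free energy for dissolved molecules is a concentration of a mole per litre of each species, in place of a pressure of an atmosphere. On that footing the harmonic treatment gives a barrier of 31.7 kcal/mol above the separated molecules, in free energy (harmonic, 1 M) at ωB97M-V/def2-TZVP//B3LYP-D3(BJ)/def2-SVP in the gas phase. The low-mode treatment gives a barrier of 32.1 kcal/mol above the separated molecules, in free energy (low modes after Grimme, 1 M) at ωB97M-V/def2-TZVP//B3LYP-D3(BJ)/def2-SVP in the gas phase.

Now the starting point of the count. The step then faces a barrier of 24.8 kcal/mol above the complex of the two partners, in electronic energy at ωB97M-V/def2-TZVP//B3LYP-D3(BJ)/def2-SVP in the gas phase. Beside it stands a barrier of 26.2 kcal/mol above the complex of the two partners, in free energy (low modes after Grimme, 1 atm) at ωB97M-V/def2-TZVP//B3LYP-D3(BJ)/def2-SVP in the gas phase.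

What remains is where the step leads. The geometry level has a reaction energy of -58.8 kcal/mol between the minima at the two ends of the path, in electronic energy at B3LYP-D3(BJ)/def2-SVP in the gas phase. The path has a reaction energy of -60.1 kcal/mol between the minima at the two ends of the path, in electronic energy at ωB97M-V/def2-TZVP//B3LYP-D3(BJ)/def2-SVP in the gas phase. The step has a reaction energy of -65.7 kcal/mol between the separate, relaxed molecules of the two sides, in electronic energy at ωB97M-V/def2-TZVP//B3LYP-D3(BJ)/def2-SVP in the gas phase. The blind forecast of -58.0 kcal/mol for the reaction energy in electronic energy between the separate, relaxed molecules of the two sides at ωB97M-V/def2-TZVP//B3LYP-D3(BJ)/def2-SVP in the gas phase proved 7.7 kcal/mol too high.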